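I start with the reactant, `O=C[C:2]1=[C:6](C(F)(F)F)[C@@H:3]2CC[C@H:1]1[C:5]2=[O:9]`. I look at C5 before anything else. It is a carbonyl carbon, double-bonded to O9, and it bridges C1 and C3. C1 and C3 are the two bridgeheads. On one side two methylene carbons link them. On the other side lies the double bond between C2 and C6. C1 is bonded to C2, and C2 bears the formyl group. C3 is bonded to C6, and C6 bears the trifluoromethyl group. So each bridgehead has a different neighbour, and I note that down.

Now I write out the whole step as drawn: `O=C[C:2]1=[C:6](C(F)(F)F)[C@@H:3]2CC[C@H:1]1[C:5]2=[O:9]>>O=C[C:2]1=[CH:1]CC[CH:3]=[C:6]1C(F)(F)F.[C-:5]#[O+:9]`.

The step drawn here, read from left to right, is a cheletropic loss of carbon monoxide from a cyclic ketone to a diene.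

I read off what has to change. Two bonds break: C3-C5 and C1-C5. That frees C5 and O9 as one small molecule, and C5-O9 goes from double to triple as drawn. The remaining product keeps a six-membered carbon ring. In that ring C3-C6 rises to a double bond, C2-C1 rises to a double bond, and C6-C2 drops to a single bond. C2 keeps the formyl group and C6 keeps the trifluoromethyl group. That settles the bookkeeping, and I commit to it.

Next I take the forecast made from these structures alone. The forecaster reasoned that the process would be orbitally allowed. It expected a single transition state and no intermediate. The forecaster argued that the two breaking bonds need not move in step, since the two bridgeheads would not be equivalent. The forecaster reasoned that density left on C1 would join an allylic system running over C1, C2 and C6 and, mistakenly, that it would spread on into the formyl carbonyl, which in fact sits on the middle carbon, C2, and so cannot take up that density by conjugation. On that premise, it expected the trifluoromethyl group on C6 to offer C3 no comparable conjugative help. The forecaster concluded that C1-C5 would change before C3-C5, with C3-C5 catching up beyond the saddle point. The forecaster judged that the reaction would be close to thermoneutral or mildly uphill, so the transition state should be central. It reasoned that conjugation with the aldehyde would lower the barrier for this kind of cyclic ketone only slightly.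

I have those guesses in hand. I turn to the path and follow it from the reactant end toward the product end. Energies are given in electronic energy at B3LYP-D3(BJ)/def2-SVP in the gas phase, unless something else is named, and a barrier is counted from the minimum at the reactant end of the path. Charges are IAO charges and bond orders are Wiberg bond orders in the IAO basis.

The two bonds to C5 are what I watch. What do they look like partway up the climb? At 50% of the stretch of the path in which the bonds change the electronic energy at B3LYP-D3(BJ)/def2-SVP in the gas phase is 32.3 kcal/mol above the minimum at the reactant end of the path, with C3-C5 at 2.22 Å (bond order 0.34), C1-C5 at 1.94 Å (0.51).

Where does the saddle point itself lie? The transition state comes at 53% of the stretch of the path in which the bonds change. The blind forecast that the transition state would be central holds: judged by how far the bond changes have come, the transition state is central.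

How high is it? The calculation gives a barrier of 32.6 kcal/mol in electronic energy above the minimum at the reactant end of the path at B3LYP-D3(BJ)/def2-SVP in the gas phase. Beside it stands a barrier of 35.1 kcal/mol in electronic energy above the minimum at the reactant end of the path at ωB97M-V/def2-TZVP//B3LYP-D3(BJ)/def2-SVP in the gas phase. As to the height, the blind forecast of 38.0 kcal/mol for the barrier in electronic energy above the minimum at the reactant end of the path at B3LYP-D3(BJ)/def2-SVP in the gas phase lies 5.4 kcal/mol over the calculated value.

Do the two bonds to C5 change together or one after the other? I take each bond in turn. C3-C5 reaches half of its change at 40% of the stretch of the path in which the bonds change, and C1-C5 reaches half of its change at 53% of that stretch. C3-C5 is further along than C1-C5 at the transition state. For the sequence, the blind forecast that C1-C5 would change before C3-C5 along the path has the numbers leaning against it: they put C3-C5 ahead, though not by enough on every measure for a firm call.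

I still need the form of the path as a whole. On that count, the forecast that the path would run in one stage holds: the path runs in one stage.

One more stop remains, beyond the saddle point. I look again at the same two bonds to C5 there. At 75% of the stretch of the path in which the bonds change the electronic energy at B3LYP-D3(BJ)/def2-SVP in the gas phase is 27.0 kcal/mol above the minimum at the reactant end of the path, with C3-C5 at 2.45 Å (bond order 0.13), C1-C5 at 2.27 Å (0.19).

The point at 75% of that stretch is not the path's end: its energy stands 20.4 kcal/mol above the minimum at the product end of the path. The calculation puts the whole step at a reaction energy of 6.6 kcal/mol in electronic energy between the minima at the two ends of the path at B3LYP-D3(BJ)/def2-SVP in the gas phase.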